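Note to self, groups at the reacting atoms go down first. In methanol, `O[CH3:9]`, C9 carries the hydroxyl group and H9 is one of its three hydrogens. In `C=[C-:3][NH+:8]=[CH2:5]`, C3 has a formal negative charge, a double bond to a terminal methylene and a single bond to N8. N8 has a formal positive charge, one hydrogen and a double bond to C5, which is a methylene end. The whole step as drawn: `O[CH3:9].C=[C-:3][NH+:8]=[CH2:5]>>C=[C:3]([NH:8][CH3:5])[CH2:9]O`. In this step, as in every member of its class, a carbon-carbon bond forms, a carbon-hydrogen bond forms, a carbon-hydrogen bond breaks and a carbon-nitrogen double bond becomes a single bond; the members are steps that start from two molecules, all from a public data set and recomputed here. Membership goes by the changing bonds and by which of them share an atom, not by what else the molecules bear; the largest member has 10 non-hydrogen atoms. The reacting atoms of the second molecule lie in one chain, C3 to N8 to C5, and methanol meets both ends of it. C9-C3 forms between the methanol carbon and the negatively charged carbon. C9-H9 breaks, and H9 ends up on the other end of the chain, where C5-H9 forms. C5-N8 drops to a single bond. The two molecules are now one: C3 bears a hydroxymethyl group beside its methylene and N8, C5 is a methyl group on N8, and N8 is a neutral secondary amine nitrogen. Both formal charges are gone. Both barriers are electronic energies in the gas phase, counted from the separated molecules, on geometries from B3LYP-D3(BJ)/def2-SVP. 27.0 kcal/mol at B3LYP/def2-SVP, 22.9 kcal/mol at B3LYP-D3(BJ)/def2-SVP: this step's barrier moves by -4.1 kcal/mol between the two. Eight of ten of the 78 steps of its class computed alike show a move between -7.5 kcal/mol and -4.2 kcal/mol, with a median of -5.6 kcal/mol: this step lies over the upper end of that span. What to allow for on a next step of this class computed alike: 1.9 kcal/mol around the barrier at B3LYP/def2-SVP with the class's median added, as in eight of ten or more of these steps. 4.1 kcal/mol is this step's miss with nothing added, 1.5 kcal/mol its miss with the median added (27.0 kcal/mol gives 21.4 kcal/mol, against 22.9 kcal/mol at B3LYP-D3(BJ)/def2-SVP); the second is within the allowance; the allowance is the greater distance from the median to an end of the span, so a step past the end nearer the median may still lie within it. This step belongs to the 78 steps counted.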